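`C/[C:8](C1CCCC1)=[S+:3]\[O-:2].FC(F)(F)[C:4]#[CH:6]`

Two new bonds to make, C8-C4 and O2-C6, in this reaction: `C/[C:8](C1CCCC1)=[S+:3]\[O-:2].FC(F)(F)[C:4]#[CH:6]>>C[C@:8]1(C2CCCC2)[S:3][O:2][CH:6]=[C:4]1C(F)(F)F`. Nothing has to be cut: every pair of atoms bonded on the left is still bonded on the right, and the rest of the bookkeeping is bond order. C8-S3 drops to a single bond. C4-C6 drops to a double bond. S3-O2 is drawn single on both sides, so the drawing says nothing about it. What the drawing does show is the formal charges: plus on S3 and minus on O2 in `C/C(=[S+]\[O-])C1CCCC1`, none in `C[C@]1(C2CCCC2)SOC=C1C(F)(F)F`.

Now the partners, one at a time. In `C/[C:8](=[S+:3]\[O-:2])C1CCCC1`, C8 carries a methyl group and a cyclopentyl group and is doubly bonded to S3, which carries O2. That makes a chain of three atoms, with C8 and O2 as its ends and S3 in the middle. In `[CH:6]#[C:4]C(F)(F)F`, the triple bond runs between C4, which bears the trifluoromethyl group, and C6, the terminal carbon with its hydrogen. Which end goes where can be read off the product as drawn: C8 bonds to C4, the carbon with the trifluoromethyl group, and O2 bonds to C6, the carbon with the hydrogen.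

Walk round `C[C@:8]1(C2CCCC2)[S:3][O:2][CH:6]=[C:4]1C(F)(F)F`: C8, S3, O2, C6, C4 and back to C8, a five-membered ring with its double bond between C6 and C4. C8 now has four different substituents, namely methyl, cyclopentyl, S3 and C4, and the product is drawn with one configuration there. At the saddle point the reacting atoms form a ring of five atoms. How high is it?

Energies are electronic, at B3LYP-D3(BJ)/def2-SVP; the barrier is counted from the complex of the two partners; each number in a solvent rests on single points at the gas-phase geometries and is set against the gas phase; 0.5 kcal/mol or less counts as about the same. The calculation finds a barrier of 16.7 kcal/mol in the gas phase. The conductor-like model raises the barrier by 0.9 kcal/mol in acetonitrile and raises it by 0.5 kcal/mol in toluene: the second counts as about the same as in the gas phase. SMD raises the barrier by 0.5 kcal/mol in acetonitrile and raises it by 0.3 kcal/mol in toluene: both count as about the same as in the gas phase. For each solvent the two continuum models, the conductor-like one and SMD, give barriers within 0.5 kcal/mol of each other. By charge is meant the IAO charge. The labelled atoms are C8, S3 and O2 of `C/[C:8](=[S+:3]\[O-:2])C1CCCC1` and C4 and C6 of `[CH:6]#[C:4]C(F)(F)F`: C8-C4 and O2-C6 form, C8-S3 drops to a single bond, and C4-C6 drops to a double bond. Signs aside, the labelled atoms bear 0.36 e less charge at the transition state than at the reactant end of the path. Of every 100 steps computed alike whose labelled atoms bear over 0.10 e less charge, signs aside, at the transition state, acetonitrile in the conductor-like model lowers the barrier in 31, leaves it about the same in 36 and raises it in 33: this step is one of the 33 with the higher barrier; in SMD acetonitrile leaves this step's barrier about the same. The def2-SVP basis is too small for the bonds of oxidised sulfur. On the same geometries the more reliable ωB97M-V/def2-TZVP gives this step a gas-phase barrier of 23.9 kcal/mol.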